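Note to self, start with the bonds to make and the bonds to lose, atom by atom, in this reaction: `N#CC[C:6]#[N+:8][S-:7].CC(=O)O[CH:3]=[C:9](C)C>>CC(=O)O[C@@H:3]1[C:6](CC#N)=[N:8][S:7][C:9]1(C)C`. The step drawn here, read from left to right, is a 1,3-dipolar cycloaddition of a nitrile sulfide to an alkene.

Two bonds form: C6-C3 and S7-C9. C3-C9 drops to a single bond, and C6-N8 goes from a triple bond to a double bond. Nothing breaks outright: all the atoms that were linked stay linked, and the bond between nitrogen and sulfur is there on both sides of the arrow.

Now the two molecules. The nitrile sulfide `N#CC[C:6]#[N+:8][S-:7]` is an open chain: a cyano group, a methylene, then C6, which is triple-bonded to N8, and N8 carries S7 at the end. As drawn, N8 has the formal plus charge and S7 the formal minus charge. So C6 and S7 are the two ends of the three-atom unit, and C6 also holds the cyanomethyl arm. The alkene `CC(=O)O[CH:3]=[C:9](C)C` has its double bond between C3 and C9. C3 holds one hydrogen and an acetoxy group, attached through oxygen. C9 holds two methyl groups and no hydrogen. The cyano group and the acetate carbonyl are spectators as drawn.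

The product `CC(=O)O[C@@H:3]1[C:6](CC#N)=[N:8][S:7][C:9]1(C)C` has a new five-membered ring of three carbons, one nitrogen and one sulfur, with its one double bond between C6 and N8 and no formal charges left. C3 keeps its hydrogen and acetoxy group and is drawn with a defined configuration, and C9 now has sulfur beside its two methyl groups.

Geometries from B3LYP-D3(BJ)/def2-SVP; on them electronic energies in the gas phase, barriers from the complex of the two partners. Counted from the separated molecules this step's barrier at B3LYP-D3(BJ)/def2-SVP is 1.6 kcal/mol: the two first bind to a complex 14.2 kcal/mol below them, and it is from that complex that the climb to the saddle point starts; so the barriers here count from it. The depth of the complex is no sharp number here: in a double-zeta basis close partners borrow each other's basis functions, and that lowers both the complex and the transition state by a few kcal/mol against the separated molecules. At B3LYP-D3(BJ)/def2-SVP this step's barrier is 15.8 kcal/mol, at ωB97M-V/def2-TZVP 19.5 kcal/mol: a move by +3.7 kcal/mol. That move has a median of +2.8 kcal/mol in its class (667 steps computed alike) and runs from +1.7 kcal/mol to +4.0 kcal/mol in eight of ten: this step lies inside that span. Add the class's median to a barrier at B3LYP-D3(BJ)/def2-SVP: in eight of ten or more of these steps the sum lay within 1.2 kcal/mol of the barrier at ωB97M-V/def2-TZVP; on a next step of the class allow for as much. For this step too the sum came within the allowance: 18.6 kcal/mol, 0.9 kcal/mol from its barrier at ωB97M-V/def2-TZVP; without the median added the miss is 3.7 kcal/mol; this step is itself among the 667 steps counted.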